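Which bonds have to be made and broken, and between which labelled atoms, in `C[C:2]#[C:4]C.C[B:5](Cl)[Cl:3]>>C/[C:2](=[C:4](\C)[Cl:3])[B:5](C)Cl`? The step drawn here, read from left to right, is a haloboration of an alkyne, boron and the halogen adding to one side over four centres. One partner is the alkyne `C[C:2]#[C:4]C`, with C2 and C4 joined by a triple bond and a methyl group on each of them. The other is the borane `C[B:5](Cl)[Cl:3]`, whose B5 bears a methyl group and two chlorine atoms, one of them Cl3. C2-B5 and C4-Cl3 form, and B5-Cl3 breaks. C2-C4, a triple bond in the alkyne, is a double bond in the product `C[B:5](Cl)/[C:2](C)=[C:4](/C)[Cl:3]`. There C2 bears B5 and a methyl group, C4 bears Cl3 and a methyl group, and B5 and Cl3 stand on the same side of the double bond. B5 now bears C2, a methyl group and the remaining chlorine. On geometries from B3LYP-D3(BJ)/def2-SVP throughout: electronic energies in the gas phase, with barriers from the separated molecules. At B3LYP/def2-SVP this step's barrier is 18.8 kcal/mol, at B3LYP-D3(BJ)/def2-SVP 10.8 kcal/mol: a move by -8.0 kcal/mol. In its class, 87 steps computed alike, the same change comes to -8.4 kcal/mol in the median and to between -11.2 kcal/mol and -6.3 kcal/mol in eight of ten: this step lies inside that span. For a next step of this class computed alike, add the class's median to its barrier at B3LYP/def2-SVP and allow 2.8 kcal/mol either way for the barrier at B3LYP-D3(BJ)/def2-SVP: among the steps counted the allowance covered eight of ten or more. With nothing added this step's barriers at B3LYP/def2-SVP and at B3LYP-D3(BJ)/def2-SVP lie 8.0 kcal/mol apart; once the median is added the distance is 0.4 kcal/mol (the sum: 10.4 kcal/mol): within the allowance. The 87 steps counted include this step.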